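Look at what you start from: `COc1cccc([C:3]#[N+:2][O-:7])c1` and `C[C:1]#[C:9]Br`. One partner carries a chain of three atoms, C3, N2 and O7, with a formal positive charge on N2 and a formal negative charge on O7. C3 also holds a benzene ring with a methoxy group. The other partner has a triple bond between C1, which holds a methyl group, and C9, which holds the bromine. Now join the ends of the chain to the two carbons of that triple bond, and a ring of five atoms closes. Does the bromine leave? No: every atom of both partners stays in the product. So what can differ between the paths? Only which carbon goes to which end of the chain.

You have two choices, then. The bromo-bearing carbon at oxygen path, drawn as `COc1cccc([C:3]#[N+:2][O-:7])c1.C[C:1]#[C:9]Br>>COc1cccc(-[c:3]2[n:2][o:7][c:9](Br)[c:1]2C)c1`, joins C3 to C1 and O7 to C9. Its new bonds are C3-C1 and O7-C9, and its product is `COc1cccc(-[c:3]2[n:2][o:7][c:9](Br)[c:1]2C)c1`, with the bromine on the ring carbon bonded to oxygen and the methyl group on the ring carbon bonded to C3. The bromo-bearing carbon at carbon path, drawn as `COc1cccc([C:3]#[N+:2][O-:7])c1.C[C:1]#[C:9]Br>>COc1cccc(-[c:3]2[n:2][o:7][c:1](C)[c:9]2Br)c1`, joins C3 to C9 and O7 to C1. Its new bonds are C3-C9 and O7-C1, and its product is `COc1cccc(-c2noc(C)c2Br)c1`, with those two groups swapped.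

Each path makes two bonds from the same pair of molecules, and the two products are isomers. What is open? How long are the new bonds at each transition state? How high is each barrier? Which of the two does the calculation favour? And what sets the two transition states apart?

Start with the reacting atoms, which form a ring of five atoms at the transition state on both paths. Bond orders are Wiberg bond orders in the IAO basis, at B3LYP-D3(BJ)/def2-SVP. Take the path that puts C9 on oxygen. Its saddle point shows lengths of 2.27 Å for C3-C1 and 2.29 Å for O7-C9 at the transition state of the bromo-bearing carbon at oxygen path. How far have those two bonds come? C3-C1 stands at 20% of its change in bond order, and O7-C9 stands at 18% of its change in bond order.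

Now turn to the path that puts C1 on oxygen. Its saddle point shows lengths of 2.29 Å for C3-C9 and 2.30 Å for O7-C1 at the transition state of the bromo-bearing carbon at carbon path. And the progress of its two bonds? C3-C9 stands at 20% of its change in bond order, and O7-C1 stands at 17% of its change in bond order.

How high is each barrier? Unless something else is named, barriers are counted from the separated molecules and given in electronic energy, in the gas phase, at ωB97M-V/def2-TZVP//B3LYP-D3(BJ)/def2-SVP. Set side by side, going from the bromo-bearing carbon at oxygen path to the bromo-bearing carbon at carbon path lowers the barrier in electronic energy above the separated molecules at ωB97M-V/def2-TZVP//B3LYP-D3(BJ)/def2-SVP in the gas phase by 2.2 kcal/mol, from 17.7 kcal/mol to 15.5 kcal/mol. For the fork you began with, the bromo-bearing carbon at carbon path is favoured over the bromo-bearing carbon at oxygen path, of the paths computed.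

What sets the two transition states apart? Take the balance of the new bonds, one path at a time. At the transition state of the bromo-bearing carbon at oxygen path, C3-C1 and O7-C9 are about equally far along. Turn to the other path, and at the transition state of the bromo-bearing carbon at carbon path, C3-C9 and O7-C1 are about equally far along. Where on the way to the product does each saddle point stand? The transition state is early in both paths.

Now look at the two products. The reaction energy in electronic energy between the separate, relaxed molecules of the two sides at ωB97M-V/def2-TZVP//B3LYP-D3(BJ)/def2-SVP in the gas phase on the bromo-bearing carbon at carbon path, -87.3 kcal/mol, is lower than that on the bromo-bearing carbon at oxygen path, -85.0 kcal/mol.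

Finally, compare the barriers from the method that produced the geometries: the barrier in electronic energy above the separated molecules at B3LYP-D3(BJ)/def2-SVP in the gas phase on the bromo-bearing carbon at carbon path, 11.5 kcal/mol, is lower than that on the bromo-bearing carbon at oxygen path, 14.2 kcal/mol.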